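Notes for later, this one azide step. Reactant end of the path: two separate molecules, every bond still as drawn on the left of `C=C[N:6]=[N+:3]=[N-:9].CO[C:4](C)=[CH2:7]>>C=C[N:6]1[N:3]=[N:9][CH2:7][C@:4]1(C)OC`. As drawn, from left to right, this step is a 1,3-dipolar cycloaddition of an azide to an alkene.

Read the azide off the labels first. The nitrogen chain runs N6, N3, N9. N6 is the nitrogen that carries the vinyl group, N3 is the middle nitrogen, and N9 is the terminal one. Now the alkene. C4 carries a methyl group and a methoxy group, and C7 is the methylene end.

The right-hand side tells which ends meet: N6-C4 forms and N9-C7 forms, two new bonds. The chain and the alkene are joined at both ends, so a ring closes, with five atoms: N6, N3, N9, C7, C4. N3 stands in that ring between N6 and N9. N6-N3 drops to a single bond. C4-C7 drops to a single bond. The vinyl group is drawn alike on both sides, and so are the methyl and methoxy groups on C4. C4 ends up as a ring carbon with four different neighbours: N6, C7, the methyl carbon and the methoxy oxygen. The product is drawn with one configuration at that centre. C7 keeps its two hydrogens and takes N9 as a new neighbour.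

Conventions before anything else. Unless something else is named, barriers are counted from the complex of the two partners and given in electronic energy, in the gas phase, at B3LYP-D3(BJ)/def2-SVP. By bond order is meant the Wiberg bond order in the IAO basis, by charge the IAO charge.

Where does the transition state lie? 37% of the stretch of the path in which the bonds change lies before the transition state. Now the atom pairs N6, C4 and N9, C7 at that saddle point: at 37% of the stretch of the path in which the bonds change, the electronic energy at B3LYP-D3(BJ)/def2-SVP in the gas phase is 19.4 kcal/mol above the complex of the two partners, with N6-C4 at 2.30 Å (bond order 0.22), N9-C7 at 2.04 Å (0.44).

How high is that pass? The calculation has it at a barrier that comes to 19.4 kcal/mol above the complex of the two partners, in electronic energy at B3LYP-D3(BJ)/def2-SVP in the gas phase. Beside it stands a barrier that comes to 25.1 kcal/mol above the complex of the two partners, in electronic energy at ωB97M-V/def2-TZVP//B3LYP-D3(BJ)/def2-SVP in the gas phase.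

Which of N6-C4 and N9-C7 has come further at the transition state? At the transition state, N9-C7 is further along than N6-C4. And how far have the two forming bonds come there, by bond order? The two forming bonds have made 34% of their change in bond order at the transition state, on average: by that measure (under 40% early, over 60% late) it is early; where it lies on the way, in per cent of the stretch, is another measure.

Do N6-C4 and N9-C7 change together or one after the other? Along the path N9-C7 changes before N6-C4. N9-C7 reaches half of its change at 41% of the stretch of the path in which the bonds change, and N6-C4 reaches half of its change at 64% of that stretch. The path runs in one stage.

Then look again at N6-C4 and N9-C7: at 100% of the stretch of the path in which the bonds change, the electronic energy at B3LYP-D3(BJ)/def2-SVP in the gas phase is 11.2 kcal/mol below the complex of the two partners, with N6-C4 at 1.61 Å (bond order 0.84), N9-C7 at 1.47 Å (1.00). The point at 100% of that stretch is not the path's end: its energy stands 10.1 kcal/mol above the minimum at the product end of the path. The calculation gives a -21.3 kcal/mol reaction energy between the minima at the two ends of the path, in electronic energy at B3LYP-D3(BJ)/def2-SVP in the gas phase.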